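Which bonds have to be made, and which broken, in `C=CC[N:8]=[N+:7]=[N-:5].COCC[C:3]#[CH:1]>>C=CC[n:8]1[n:7][n:5][cH:1][c:3]1CCOC`? The step drawn here, read from left to right, is a 1,3-dipolar cycloaddition of an azide to an alkyne. Two bonds have to be made, N8-C3 and N5-C1, and no bond is drawn as broken outright. The azide carries an allyl group on N8 through its methylene carbon; N7 is the central nitrogen, with the formal positive charge, and N5 is the terminal nitrogen, with the formal negative charge. The alkyne is a terminal one: C1 bears a hydrogen, and C3 bears a chain of two methylene groups ending in a methoxy group. In the product, N8, N7, N5, C1 and C3 make up a five-membered triazole ring with no formal charges. The allyl group on N8 and the methoxyethyl chain on C3 stand on neighbouring ring atoms, and the hydrogen on C1 has N5 as its ring neighbour. N8-N7, N7-N5 and C3-C1, drawn as two double bonds and a triple bond on the left, are ring bonds of the triazole on the right. The level is B3LYP-D3(BJ)/def2-SVP throughout, and the kind of energy is electronic; barriers are heights above the separated molecules; the geometries are those optimised in the gas phase, and a solvent model enters by single-point energies on them. This step has a barrier of 13.2 kcal/mol in the gas phase and one of 14.9 kcal/mol in a conductor-like polarizable continuum model of acetonitrile; the shift with the change of medium is +1.7 kcal/mol. Among the steps counted for the class, 486 in all, eight of ten shifts lie from +1.0 kcal/mol to +3.1 kcal/mol, around a median of +2.0 kcal/mol; this step, itself counted, lies within that span. Turning to a further step of this class, add 2.0 kcal/mol to its barrier in the gas phase to estimate the one in the conductor-like model of acetonitrile; the margin on that is 1.1 kcal/mol, the span's greatest distance from the median; the margin is on the shift alone, not on how true the continuum model is; more than half of the median shift is margin here (1.1 kcal/mol of 2.0 kcal/mol): the direction carries to a further step, the size much less so. Taking this step as the case, 13.2 kcal/mol plus 2.0 kcal/mol is 15.2 kcal/mol; in the conductor-like model of acetonitrile the calculation finds 14.9 kcal/mol, a distance of 0.3 kcal/mol, inside the margin; the barrier in the gas phase, left as it is, lies 1.7 kcal/mol from the value computed in the conductor-like model of acetonitrile.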